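Two bond changes to track in `c1cc(cc(c1)F)Cn1c2ccc(cc2cn1)Nc1c2n(ccc2C[N:7]2CCNCCC2)ncn1.C[CH2:5][Br:2]>>C[CH2:5][N@+:7]1(Cc2ccn3ncnc(Nc4ccc5c(cnn5Cc5cccc(F)c5)c4)c23)CCCNCC1.[Br-:2]`: N7-C5 forms and C5-Br2 breaks. The substrate carries a seven-membered ring with two nitrogens in it, one with three carbon neighbours and one with a hydrogen. The one with three carbon neighbours is N7. In the product N7 has four carbon neighbours and a formal positive charge, C5 is the methylene of an ethyl group on N7, and Br2 is a bromide anion. The change drawn is a halide displacement at carbon by a tertiary amine.

What I want pinned down for later: how high is the barrier of this one saddle point, and how many correct numbers can be quoted for it? Which kind of energy goes with which number? From where is each one counted?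

Convention for these notes: counting starts at the separated molecules, with gas-phase electronic energy, save where noted. The neural network potential OrbMol v2 yielded both geometries and energies. The calculation gives this saddle point a barrier of 29.7 kcal/mol, in electronic energy, above the separated molecules. The path was traced from one initial conformer.

Now the kind of energy. Note to self: low modes after Grimme means that each vibration's entropy is placed between that of a harmonic oscillator and that of a free rotor, the softer the vibration the closer to the rotor, while zero-point energy and enthalpy stay harmonic. On the scale of free energy (Grimme's treatment of low modes, 1 atm and 298 K), the barrier counted from the separate molecules is 15.1 kcal/mol higher than in electronic energy. That puts the step at a barrier of 44.8 kcal/mol, in free energy, above the separate molecules.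

Next, the zero. Two partners give two possible zeros: the isolated molecules, or the minimum that the substrate and the bromoethane form with each other. Back in electronic energy, that second zero gives the step a barrier of 38.1 kcal/mol, in electronic energy, above the partners' complex. Counting from the two partners' complex instead of the isolated molecules puts 8.4 kcal/mol on the electronic barrier. Free energy on that second zero gives a barrier of 39.2 kcal/mol, in free energy, above the complex of both partners. The potential aims to copy ωB97M-V with def2-TZVPD.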